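Student: How high is the barrier of this rearrangement, and by how much does the number depend on the level named beside it?

Tutor: Begin with the ring of atoms in which the bonds change. Read `COC/[CH:7]=[CH:1]/[O:9][CH2:4]/[CH:6]=[CH:5]/C` along the chain C7, C1, O9, C4, C6, C5. These six atoms are linked in a row, and the two ends, C7 and C5, are joined to each other nowhere in the reactant. In the product `COC[C@H:7]([C@@H:5](C)[CH:6]=[CH2:4])[CH:1]=[O:9]` they are joined. C7-C5 forms and O9-C4 breaks. Around them the double bonds change places: C1-O9 rises to a double bond, C4-C6 rises to a double bond, C7-C1 drops to a single bond, and C6-C5 drops to a single bond. At the saddle point the reacting atoms form a ring of six atoms, in a chair shape. The saddle point and the minima on both sides were optimised at B3LYP-D3(BJ)/def2-SVP; each of the other levels is a single point on those structures.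

Now to your question. A convention comes before any energy: energies are given in electronic energy at B3LYP-D3(BJ)/def2-SVP in the gas phase, unless something else is named, and a barrier is counted from the reactant at its lowest located minimum.

What does each change of level do to the barrier? Take the levels one name after another. In the calculation, going from B3LYP-D3(BJ)/def2-SVP to B3LYP/6-31G(d)//B3LYP-D3(BJ)/def2-SVP, in electronic energy in the gas phase, raises the barrier, counted from the reactant at its lowest located minimum, by 3.7 kcal/mol. Next, going from B3LYP-D3(BJ)/def2-SVP to M06-2X/6-31G(d)//B3LYP-D3(BJ)/def2-SVP, in electronic energy in the gas phase, raises the barrier, counted from the reactant at its lowest located minimum, by 7.4 kcal/mol. Then come three levels that share one functional name and differ in basis set. For the first of them, going from B3LYP-D3(BJ)/def2-SVP to ωB97X-D/def2-SVP//B3LYP-D3(BJ)/def2-SVP, in electronic energy in the gas phase, raises the barrier, counted from the reactant at its lowest located minimum, by 7.2 kcal/mol. For the second, going from B3LYP-D3(BJ)/def2-SVP to ωB97X-D/def2-TZVP//B3LYP-D3(BJ)/def2-SVP, in electronic energy in the gas phase, raises the barrier, counted from the reactant at its lowest located minimum, by 6.7 kcal/mol. For the third, going from B3LYP-D3(BJ)/def2-SVP to ωB97X-D/6-311+G(d,p)//B3LYP-D3(BJ)/def2-SVP, in electronic energy in the gas phase, raises the barrier, counted from the reactant at its lowest located minimum, by 5.2 kcal/mol.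

And the barriers themselves? The starting value is a barrier of 28.3 kcal/mol in electronic energy above the reactant at its lowest located minimum at B3LYP-D3(BJ)/def2-SVP in the gas phase. The single point with the second level yields a barrier of 32.0 kcal/mol in electronic energy above the reactant at its lowest located minimum at B3LYP/6-31G(d)//B3LYP-D3(BJ)/def2-SVP in the gas phase. With the third level the computed value is a barrier of 35.7 kcal/mol in electronic energy above the reactant at its lowest located minimum at M06-2X/6-31G(d)//B3LYP-D3(BJ)/def2-SVP in the gas phase. The remaining three levels come in the same order as above. One finds a barrier of 35.5 kcal/mol in electronic energy above the reactant at its lowest located minimum at ωB97X-D/def2-SVP//B3LYP-D3(BJ)/def2-SVP in the gas phase. After it stands a barrier of 35.0 kcal/mol in electronic energy above the reactant at its lowest located minimum at ωB97X-D/def2-TZVP//B3LYP-D3(BJ)/def2-SVP in the gas phase. The series closes with a barrier of 33.5 kcal/mol in electronic energy above the reactant at its lowest located minimum at ωB97X-D/6-311+G(d,p)//B3LYP-D3(BJ)/def2-SVP in the gas phase.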